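`CC(C)(c1ccc(Cl)cc1)[S@H+:7][SiH2-:5]`

Let us stand at the board and begin with what is drawn. On the left, S7 carries three neighbours: the hydrogen H7, the silicon Si5 and a tertiary carbon. That carbon bears two methyl groups and a benzene ring with a chlorine para to the point of attachment. Si5 carries two hydrogens and is joined to S7. The formal charges sit on the reacting atoms themselves: plus on S7, minus on Si5. Here is the whole step as we write it: `CC(C)(c1ccc(Cl)cc1)[S@H+:7][SiH2-:5]>>CC(C)(c1ccc(Cl)cc1)[S:7][SiH3:5]`. The step drawn here, read from left to right, is a shift of a hydrogen from sulfur to silicon in the Lewis adduct of a silylene with a single thiol molecule, the second half of the insertion into the S-H bond, computed in the gas phase.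

Now we compare the two sides atom by atom. H7 sits on S7 at the left and on Si5 at the right. The bond Si5-H7 forms, and the bond S7-H7 breaks. On the right, S7 is neutral with two neighbours, the tertiary carbon and Si5, and Si5 is neutral with three hydrogens. The ring, the chlorine and the two methyl groups stand the same on both sides. The drawing tells us which atoms change partners, and it leaves the energies and the position of the transition state open, so we take those questions as the path reaches them.

Two conventions go on the board. For all that comes, unless the sentence names something else, read every energy as electronic energy at B3LYP-D3(BJ)/def2-SVP in the gas phase and every barrier as measured from the minimum at the reactant end of the path. Also, bond orders are Wiberg bond orders in the IAO basis.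

We follow the path now, and H7 is the atom to watch. Look at H7 and its two partners, Si5 and S7: the point at 1% of the stretch of the path in which the bonds change has an electronic energy at B3LYP-D3(BJ)/def2-SVP in the gas phase of 10.5 kcal/mol above the minimum at the reactant end of the path, with 2.30 Å for Si5-H7 (bond order 0.05), 1.36 Å for S7-H7 (0.92).

Now for the top of the climb. Where does the transition state lie? The transition state lies at 63% of the stretch of the path in which the bonds change. How far have the bond changes come there? Judged by how far the bond changes have come at the transition state, 59% on average (under 40% early, over 60% late), the transition state is central; the per cent of the stretch says where it lies on the way, which is another measure. And how high is it? The calculation gives a 16.4 kcal/mol barrier above the minimum at the reactant end of the path, in electronic energy at B3LYP-D3(BJ)/def2-SVP in the gas phase. Right beside it stands a 19.7 kcal/mol barrier above the minimum at the reactant end of the path, in electronic energy at ωB97M-V/def2-TZVP//B3LYP-D3(BJ)/def2-SVP in the gas phase. Along the path the bonds change in one stage.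

We go on along the path and return to H7. Look again at Si5-H7 and S7-H7: the point at 93% of the stretch of the path in which the bonds change has an electronic energy at B3LYP-D3(BJ)/def2-SVP in the gas phase of 10.8 kcal/mol above the minimum at the reactant end of the path, with 1.51 Å for Si5-H7 (bond order 0.85), 1.98 Å for S7-H7 (0.13).

At 93% of that stretch the path is not yet at its end: the energy there lies 54.8 kcal/mol above the minimum at the product end of the path. The step as a whole comes to a reaction energy of -44.0 kcal/mol between the minima at the two ends of the path, in electronic energy at B3LYP-D3(BJ)/def2-SVP in the gas phase.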